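The structures as drawn come first: `[CH2:4]=[NH+:5][CH2-:3].C/[CH:9]=[CH:7]/CC#N>>C[C@@H:9]1[CH2:4][NH:5][CH2:3][C@H:7]1CC#N`. The dipole `[CH2:4]=[NH+:5][CH2-:3]` carries hydrogen alone on its three atoms: C4 and C3 are methylene ends, and N5 between them holds one hydrogen and the formal positive charge, with the formal negative charge on C3. The alkene `C/[CH:9]=[CH:7]/CC#N` is drawn trans and has a different group at each end: C9 bears a methyl group and C7 a cyanomethyl group, in which a methylene carbon stands between C7 and the cyano group. Two bonds form, C4-C9 and C3-C7, each joining an end of the dipole to an alkene carbon. C9-C7 drops to a single bond, and so does C4-N5. The product `C[C@@H:9]1[CH2:4][NH:5][CH2:3][C@H:7]1CC#N` is a five-membered ring of C9, C4, N5, C3 and C7, with the methyl group on C9 and the cyanomethyl group on C7.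

Where, then, is the fork? Both paths make the same two bonds, and the product is written alike for both. They go by two names, endo and exo, with the methyl group on the alkene as the reference.

The next question is how the two barriers should compare. The forecaster pictured a dipole with nothing on it that could stand over the alkene. The forecaster reasoned that the methylene carbon would insulate the cyano group from the reacting double bond. It expected neither substituent to be conjugated with that double bond. The forecaster thought that only weak effects would remain to tell the two approaches apart. It guessed that any contact between the cyano group and the dipole would be weak. The forecaster reasoned that the two transition states would be very alike in their core and would differ only in these peripheral contacts. The forecaster expected that the two barriers would come out about the same, and it guessed a slight gap between them.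

Here the level is ωB97M-V/def2-TZVP//B3LYP-D3(BJ)/def2-SVP in the gas phase, energies are told in electronic energy and a barrier is measured from the separated molecules, save where something else is named. On the two barriers, the blind forecast that the two barriers would come out about the same does not hold: the barrier in electronic energy above the separated molecules at ωB97M-V/def2-TZVP//B3LYP-D3(BJ)/def2-SVP in the gas phase on the endo path, -0.4 kcal/mol, is higher than that on the exo path, -2.7 kcal/mol. The blind forecast of 0.8 kcal/mol for the gap between the two barriers in electronic energy above the separated molecules at ωB97M-V/def2-TZVP//B3LYP-D3(BJ)/def2-SVP in the gas phase came out 1.5 kcal/mol too small.

What can be said of the transition states themselves? Two questions apply to each path: how long are the forming bonds, and how far have they come? On each path the reacting atoms form a ring of five atoms at the transition state. In the optimised endo structure, C3-C7 at the endo transition state, 2.54 Å, is longer than C4-C9, 2.44 Å. How far the forming bonds have come is a matter of bond order, and the bond orders are of Wiberg's kind, in the IAO basis, at B3LYP-D3(BJ)/def2-SVP. By that measure, C4-C9 and C3-C7 are about equally far along at the endo transition state. Turning to the exo structure, C4-C9 at the exo transition state, 2.46 Å, is shorter than C3-C7, 2.52 Å. For this path the bond orders give a plain reply: at the exo transition state, C4-C9 and C3-C7 are about equally far along.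

With both saddle points described, the two paths can be set against each other. In the calculation, the exo path is favoured over the endo path, of the paths computed, and the barrier in electronic energy above the separated molecules at ωB97M-V/def2-TZVP//B3LYP-D3(BJ)/def2-SVP in the gas phase of the exo path lies 2.3 kcal/mol below that of the endo path.

What, then, sets the two transition states apart? Placed side by side, the two paths are about the same in the C4-C9 distance, the C3-C7 distance, the mean share of their change in bond order that the two forming bonds have made and the synchronicity, all at the transition state. Along the reaction path, the transition state is early in both paths. For the reaction as a whole, the calculation finds that the reaction energy in electronic energy between the separate, relaxed molecules of the two sides at ωB97M-V/def2-TZVP//B3LYP-D3(BJ)/def2-SVP in the gas phase on the endo path, -73.4 kcal/mol, and that on the exo path, -73.4 kcal/mol, are about the same. Read at the level of the optimisation itself, the barrier in electronic energy above the separated molecules at B3LYP-D3(BJ)/def2-SVP in the gas phase on the endo path, -3.0 kcal/mol, is higher than that on the exo path, -5.6 kcal/mol.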